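I begin with the drawing: `CCC[C:7]#[N+:9][S-:4].C/[N:5]=[CH:6]/CC(F)F>>CCC[C:7]1=[N:9][S:4][N:5](C)[C@@H:6]1CC(F)F`. C7 carries a propyl chain and is bonded to N9. N9 holds the positive formal charge and is bonded to S4, which holds the negative one. In the other molecule, N5 carries a methyl group. C6 carries one hydrogen and a difluoroethyl chain.

Now I count what changes. C7-C6 forms. S4-N5 forms. C6-N5 drops to a single bond. C7-N9 is drawn triple on the left and double on the right. The product is a five-membered ring of C7, N9, S4, N5 and C6. The propyl chain stays on C7, and the methyl group stays on N5.

The step drawn here, read from left to right, is a 1,3-dipolar cycloaddition of a nitrile sulfide to an imine. This way round is one of two ways in which these two partners could add; calculation alone does not settle which way such partners take in an experiment.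

I take my structures from B3LYP-D3(BJ)/def2-SVP. The saddle point and the minima on both sides were optimised there, and each further level is a single point on them. Three questions are open. How high is the saddle point? How much energy lies between the two sides? How far apart do the levels put these numbers?

Unless the sentence names something else, read every energy as electronic energy at B3LYP-D3(BJ)/def2-SVP in the gas phase and every barrier as measured from the separated molecules.

I start with the level of the optimisation. Its saddle point carries a 9.5 kcal/mol barrier in electronic energy above the separated molecules at B3LYP-D3(BJ)/def2-SVP in the gas phase. Between the two sides stands a reaction energy of -29.2 kcal/mol in electronic energy between the separate, relaxed molecules of the two sides at B3LYP-D3(BJ)/def2-SVP in the gas phase.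

Now I hold the structures still and change the level. I keep the basis set and take the next single point. There the saddle point carries a 20.2 kcal/mol barrier in electronic energy above the separated molecules at B3LYP/def2-SVP//B3LYP-D3(BJ)/def2-SVP in the gas phase. The two sides come out with a reaction energy of -19.2 kcal/mol in electronic energy between the separate, relaxed molecules of the two sides at B3LYP/def2-SVP//B3LYP-D3(BJ)/def2-SVP in the gas phase. How far is that barrier from where I started? Set against B3LYP-D3(BJ)/def2-SVP, B3LYP/def2-SVP//B3LYP-D3(BJ)/def2-SVP raises the barrier, counted from the separated molecules, by 10.7 kcal/mol; both barriers are in electronic energy in the gas phase.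

Next I exchange the basis set. What does the saddle point carry now? I write down a 21.8 kcal/mol barrier in electronic energy above the separated molecules at B3LYP/6-31G(d)//B3LYP-D3(BJ)/def2-SVP in the gas phase. For the two sides I write down a reaction energy of -18.0 kcal/mol in electronic energy between the separate, relaxed molecules of the two sides at B3LYP/6-31G(d)//B3LYP-D3(BJ)/def2-SVP in the gas phase. And the distance from my starting level? Set against B3LYP-D3(BJ)/def2-SVP, B3LYP/6-31G(d)//B3LYP-D3(BJ)/def2-SVP raises the barrier, counted from the separated molecules, by 12.3 kcal/mol; both barriers are in electronic energy in the gas phase.

One level remains, with a functional and a basis set of its own. The calculation assigns the saddle point an 18.1 kcal/mol barrier in electronic energy above the separated molecules at M06-2X/def2-TZVP//B3LYP-D3(BJ)/def2-SVP in the gas phase. The two sides receive a reaction energy of -31.4 kcal/mol in electronic energy between the separate, relaxed molecules of the two sides at M06-2X/def2-TZVP//B3LYP-D3(BJ)/def2-SVP in the gas phase. One question stays: how far is this barrier from the level of the optimisation? Set against B3LYP-D3(BJ)/def2-SVP, M06-2X/def2-TZVP//B3LYP-D3(BJ)/def2-SVP raises the barrier, counted from the separated molecules, by 8.6 kcal/mol; both barriers are in electronic energy in the gas phase.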